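A: The forecaster could see the structures, the bonds that change, the level and the medium, and it could see no number from the calculation. The reaction as drawn is `COc1cccc([C:9]([CH2:7][CH2:3][CH:6]=[CH2:4])=[CH2:2])c1>>COc1cccc([C:9](=[CH2:7])[CH2:2][CH2:4][CH:6]=[CH2:3])c1`. As drawn, from left to right, this step is a Cope rearrangement. The molecules on the two sides of this step are the same, though atoms have changed places: the step is degenerate.

B: Take the left side atom by atom. What is bonded to what?

A: C9 carries the aryl ring with its methoxy group. C9 is double-bonded to C2 and single-bonded to C7. C7 is joined to C3, C3 is joined to C6, and C6 is double-bonded to C4.

B: And what has to happen to reach the right side?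

A: C4-C2 forms and C3-C7 breaks. C9-C2 drops to a single bond, and so does C4-C6. C7-C9 rises to a double bond, and so does C6-C3. The aryl ring stays on C9. The six reacting atoms C2, C9, C7, C3, C6 and C4 form a chair-shaped ring at the transition state.

B: Then the forecast. What did it make of the aryl group on C9?

A: The forecaster reasoned that C9 is the central carbon of one allyl fragment. It argued that radical-like character should build up at that carbon. It thought that conjugation with the aromatic ring should stabilise this character.

B: What would that do to the barrier?

A: The forecaster expected the aryl group to trim the barrier relative to the parent step without it.

B: And to the geometry?

A: The forecaster expected a tighter transition state, with both partial bonds shorter than in the parent case. It reasoned that the degeneracy demands a symmetric transition state, with the breaking and forming bonds equal in length. The position should therefore be exactly central.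

B: Now the calculation. How high is the climb?

A: Energies are given in free energy (harmonic, 1 atm) at ωB97M-V/def2-TZVP//B3LYP-D3(BJ)/def2-SVP in the gas phase and a barrier is counted from the minimum at the reactant end of the path, unless something else is named. The step comes with a 0.0 kcal/mol reaction energy between the minima at the two ends of the path, in free energy (harmonic, 1 atm) at ωB97M-V/def2-TZVP//B3LYP-D3(BJ)/def2-SVP in the gas phase. The calculation gives a barrier that comes to 37.9 kcal/mol above the minimum at the reactant end of the path, in free energy (harmonic, 1 atm) at ωB97M-V/def2-TZVP//B3LYP-D3(BJ)/def2-SVP in the gas phase. The blind forecast of 31.0 kcal/mol for the barrier in free energy (harmonic, 1 atm) above the minimum at the reactant end of the path at ωB97M-V/def2-TZVP//B3LYP-D3(BJ)/def2-SVP in the gas phase was 6.9 kcal/mol too low.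

B: What characterises the saddle point itself?

A: The saddle point has a single imaginary frequency of 399i cm-1. Of the stretching of the two forming and breaking bonds in the imaginary mode, C4-C2 makes up 45%, and of the stretching of the two forming and breaking bonds in the imaginary mode, C3-C7 makes up 55%.

B: And the lengths of those two bonds?

A: The new bond ends up as C4-C2 measuring 1.54 Å at the product end of the path, and the optimised saddle point has C4-C2 measuring 1.79 Å at the transition state. The forecast of 1.95 Å for C4-C2 was 0.16 Å too long. The bond being broken starts out as C3-C7 measuring 1.54 Å at the reactant end of the path, and the saddle point has C3-C7 measuring 1.80 Å at the transition state. The forecast of 1.95 Å for C3-C7 was 0.15 Å too long, which counts as a hit. C4-C2 at the transition state, 1.79 Å, and C3-C7, 1.80 Å, are about the same.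

B: Do the electrons tell the same story as the distances?

A: Bond orders and charges come next. Bond orders are Wiberg bond orders in the IAO basis and charges are IAO charges, at B3LYP-D3(BJ)/def2-SVP. The two bonds in question show C4-C2 with a bond order of 0.68 at the transition state and C3-C7 with a bond order of 0.66. The ring also shows C6-C3 with a bond order of 1.32 and C7-C9 with a bond order of 1.27. It further shows C4-C6 with a bond order of 1.31 and C9-C2 with a bond order of 1.26.

B: And the two carbons that become bonded to each other?

A: Their charges start with C4 with a charge of -0.29 e at the reactant end of the path and C2 with a charge of -0.30 e. The transition state has C4 with a charge of -0.24 e at the transition state and C2 with a charge of -0.24 e.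

B: How far has each bond come at the saddle point?

A: C4-C2 stands at 69% of its change in bond order, and C3-C7 stands at 33% of its change in bond order. At the transition state, C3-C7 is less advanced than C4-C2. Along the path the bonds change in one stage, and along the path C4-C2 changes before C3-C7.

B: And the position of the transition state as a whole?

A: On average the two forming and breaking bonds stand at 51% of their change in bond order at the transition state. The blind forecast that the transition state would be central holds: the transition state is central.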